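What does the barrier of `C[C:2](=O)[CH2:4]N[CH:5]=[O:3]>>C[C:2](=O)[O:3][C@H:5]1N[CH2:4]1` come to in two kinds of calculation, and what do I allow for on a next step of the same kind?

The steps classed with this one are steps that start from one molecule, taken from two public data sets and computed anew; they share one pattern of bonds with it: a carbon-carbon bond forms, a carbon-oxygen bond forms, a carbon-carbon bond breaks and a carbon-oxygen double bond becomes a single bond. The sorting looks at the changing bonds and at which of them share an atom, at nothing beyond in the molecule; the members hold up to 10 non-hydrogen atoms.

Let us go through the bonds. C4-C5 and C2-O3 are the two bonds to make, C4-C2 is the one to break, and C5-O3 drops to a single bond. The reactant is an open chain with a ketone at one end and a formamide at the other. C2 is the ketone carbon, and it bears a methyl group and its carbonyl oxygen. C4 is a methylene carbon, joined to C2 and to the nitrogen. That nitrogen bears one hydrogen and links C4 to C5. C5 is the formyl carbon, with one hydrogen and its double bond to O3. C4 and C5 share the nitrogen as a neighbour, so the new bond between them closes a ring on it. At the saddle point the reacting atoms C2, C4, C5 and O3 form a ring of four atoms. The product holds a new aziridine, a ring of three atoms made of C4, C5 and the nitrogen, and a new acetate ester, in which C2 is bound to O3. C5 now bears O3 and is drawn as a stereocentre.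

Geometries from B3LYP-D3(BJ)/def2-SVP; on them electronic energies in the gas phase, barriers from the minimum at the reactant end of the path. -0.3 kcal/mol: by so much this step's barrier moves from B3LYP/def2-SVP, 94.2 kcal/mol, to B3LYP-D3(BJ)/def2-SVP, 93.9 kcal/mol. In its class, 119 steps computed alike, the same change comes to -0.1 kcal/mol in the median and to between -1.0 kcal/mol and +0.4 kcal/mol in eight of ten: this step lies inside that span. A small median move, -0.1 kcal/mol: the allowance is what to mind; for a next step computed alike expect the barrier at B3LYP-D3(BJ)/def2-SVP within 0.9 kcal/mol of its barrier at B3LYP/def2-SVP plus the class's median: the sum lay that near in eight of ten or more of the steps counted. Taken as it is, this step's barrier at B3LYP/def2-SVP misses the one at B3LYP-D3(BJ)/def2-SVP by 0.3 kcal/mol; with the median added the sum reads 94.1 kcal/mol and misses by 0.2 kcal/mol: within the allowance. This step belongs to the 119 steps counted.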